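A: `C[c:4]1[cH:10]cc[nH:5]1>>C[C@H:4]1[C-:10]=C[CH+][NH:5]1` is the first reaction, and `N[C:9](=[O:8])[CH2:1][N:11]1C[CH2:14]1>>N[C:9]([OH:8])=[CH2:1].C1[N:11]=[CH:14]1` is the second. Do two barriers like these keep their order and their distance from each other on the way from electronic energy to free energy?

B: Structures before energies. What is the starting molecule of the first reaction?

A: `C[c:4]1[cH:10]cc[nH:5]1` is a pyrrole, a ring of five atoms with one nitrogen in it. N5 bears a hydrogen. C4 is a ring neighbour of N5 and bears a methyl group. C10 is the other ring neighbour of C4, and it bears H10.

B: And what moves?

A: H10 goes from one ring carbon to the carbon next to it. C10-H10 breaks and C4-H10 forms. C4-C10 drops to a single bond.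

B: What does that leave in `C[C@H:4]1[C-:10]=C[CH+][NH:5]1`?

A: The ring is kept, and all atoms stay in one molecule. C4 now has four single bonds, to the methyl group, to the former H10, to C10 and to N5, and it is drawn as a stereocentre. C10 has given up its hydrogen and is drawn with a negative formal charge. The unlabelled carbon next to N5 is drawn with a positive formal charge.

B: Which atoms make the ring at the saddle point?

A: Three of the four named atoms: C4, C10 and H10. N5 stands outside that ring, and a bond that changes lies outside it too.

B: Now the second reaction.

A: `N[C:9](=[O:8])[CH2:1][N:11]1C[CH2:14]1` is a primary amide. The carbonyl carbon C9 bears O8 and the amino group, and it is joined to the methylene carbon C1. C1 is joined to N11, the nitrogen of an aziridine. That ring has three atoms. C14 is one of its two carbons, and it bears H14.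

B: Which bonds change?

A: C14-H14 breaks and O8-H14 forms, which takes the hydrogen from the aziridine carbon to the carbonyl oxygen. C1-N11 breaks, and the chain and the ring part there. N11-C14 rises to a double bond. C9-C1 rises to a double bond. C9-O8 drops to a single bond.

B: And the two products?

A: `N[C:9]([OH:8])=[CH2:1]` is an enol: one carbon bears the amino group and the new hydroxyl group and is doubly bonded to a terminal methylene. `C1[N:11]=[CH:14]1` is an azirine, the ring of three atoms kept and now holding a carbon-nitrogen double bond. At the saddle point the reacting atoms H14, O8, C9, C1, N11 and C14 form a ring of six atoms.

B: Where are the two alike, read off the drawings, and where do they part?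

A: In each, a hydrogen leaves a carbon of a nitrogen-containing ring, and in each that ring is closed at the end. In the first reaction the hydrogen lands on the neighbouring ring carbon; in the second it lands on the oxygen of a side chain. The first reaction ends with formal charges drawn on two carbons; the products of the second are drawn uncharged. The second reaction has an amide group, and the first has a methyl group and nothing else on its ring.

B: And by the count of molecules?

A: On that count, the second reaction's one reactant molecule ends as two molecules, the first reaction's stays one; in both a hydrogen is among the atoms whose bonds form or break.

B: Now the energies. Which convention do they use?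

A: The level is ωB97M-V/def2-TZVP on geometries from B3LYP-D3(BJ)/def2-SVP in the gas phase throughout; each barrier is counted from the minimum at the reactant end of the path. Temperature 298.15 K; zero-point and thermal terms from the frequencies at B3LYP-D3(BJ)/def2-SVP.

B: The five kinds of energy for each, please.

A: The first reaction's barrier in kcal/mol: electronic energy 72.8; with zero-point energy 69.7; enthalpy 69.6; free energy (harmonic, 1 atm) 70.1; free energy (low modes after Grimme, 1 M) 70.0. The second reaction's barrier in kcal/mol: electronic energy 74.6; with zero-point energy 69.7; enthalpy 69.5; free energy (harmonic, 1 atm) 70.4; free energy (low modes after Grimme, 1 M) 70.0.

B: What does zero-point energy do to each barrier?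

A: In the calculation, adding zero-point energy moves the second reaction's barrier by -4.9 kcal/mol and the first reaction's by -3.1 kcal/mol: the second reaction's step is the lower by 1.8 kcal/mol.

B: And the step from enthalpy to free energy?

A: Here going from enthalpy to free energy (harmonic, 1 atm) moves the first reaction's barrier by +0.5 kcal/mol and the second's by +0.9 kcal/mol: about the same step in both.

B: Where do these zero-point steps stand among other computed reactions of their kinds?

A: Set against its own kind, -3.1 kcal/mol is the first reaction's zero-point step; the 5,363 computed reactions in which one molecule stays one have a median of -2.2 kcal/mol, with the first tenth at -3.9 kcal/mol and the last at -0.9 kcal/mol: it lies between the two tenths. Likewise, among the 1,588 computed reactions in which one molecule ends as more the zero-point step has a median of -4.2 kcal/mol and its first and last tenth at -6.1 kcal/mol and -2.3 kcal/mol: the second reaction's, -4.9 kcal/mol, lies between these two tenths.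

B: What happens at the change of standard state?

A: From 1 atm to 1 M neither free-energy barrier moves: in each reaction one species becomes one saddle point.

B: Back to the opening question, then.

A: For this pair, the second reaction's barrier is the higher by 1.8 kcal/mol in electronic energy; in free energy (low modes after Grimme, 1 M) nothing is left of the gap: the two are equal.

B: How often does the zero-point step fall this way round in pairs of this kind?

A: The zero-point step is the lower for the reaction whose molecule ends as more, as in 73 of 100 pairs of this kind.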